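Look first at what hangs on the reacting atoms. In the diene `[CH2:9]=[CH:2]/[CH:5]=[CH:7]/Br` the bromine sits on C7, while the other terminus, C9, is a plain methylene end. In the alkene `[CH2:6]=[C:1](F)C(=O)OC` the carbon C1 carries both the fluorine and the ester group, and C6 is again a methylene end. What has to happen to reach `COC(=O)[C@:1]1(F)[CH2:6][CH2:9][CH:2]=[CH:5][C@H:7]1Br`? Two bonds form, C9-C6 and C7-C1, so a six-membered ring closes. C2-C5 rises to a double bond, while C9-C2, C5-C7 and C1-C6 drop to single bonds. The reacting atoms form a ring of six at the saddle point, and the path treated here is the exo one, with the ester carbonyl group s-cis to the C1-C6 double bond.

How high would you put the barrier from the drawing alone? The forecaster reasoned that bromine does not make the diene a better nucleophile. It thought that fluorine and ester should pull density out of the alkene and make it a reasonably good acceptor. Bromine, fluorine and ester all gather around one of the new bonds, and the forecaster expected this to push the barrier above that of an unsubstituted diene with a plain acrylate. For the reaction energy the forecaster reasoned that turning two pi bonds into two sigma bonds should release plenty of energy, and that the quaternary carbon next to the bromine-bearing one and the lost conjugation of the diene should trim it somewhat.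

Now a convention for you to note: unless something else is named, an energy here is an electronic energy at ωB97M-V/def2-TZVP on geometries from B3LYP-D3(BJ)/def2-SVP in the gas phase, and a barrier is counted from the separated molecules. For this saddle point the calculation finds a barrier of 18.2 kcal/mol in electronic energy above the separated molecules at ωB97M-V/def2-TZVP//B3LYP-D3(BJ)/def2-SVP in the gas phase. The blind forecast of 22.0 kcal/mol for the barrier in electronic energy above the separated molecules at ωB97M-V/def2-TZVP//B3LYP-D3(BJ)/def2-SVP in the gas phase came out 3.8 kcal/mol too high. On the energy of the whole step, the blind forecast of -33.0 kcal/mol for the reaction energy in electronic energy between the separate, relaxed molecules of the two sides at ωB97M-V/def2-TZVP//B3LYP-D3(BJ)/def2-SVP in the gas phase came out 15.4 kcal/mol too high.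

From where else can you count? The two partners form a complex, and from that zero you get a barrier of 20.6 kcal/mol in electronic energy above the complex of the two partners at ωB97M-V/def2-TZVP//B3LYP-D3(BJ)/def2-SVP in the gas phase.

What do other levels make of the same geometries? Set side by side, keeping the structures of the saddle point and of the minima on both sides as B3LYP-D3(BJ)/def2-SVP gave them, the barrier in electronic energy above the separated molecules in the gas phase is 10.7 kcal/mol at B3LYP-D3(BJ)/def2-SVP, 10.6 kcal/mol at B3LYP-D3(BJ)/6-31G(d), 19.4 kcal/mol at ωB97X-D/def2-TZVP and 18.2 kcal/mol at ωB97M-V/def2-TZVP. Against the geometry's own level, going from B3LYP-D3(BJ)/def2-SVP to ωB97X-D/def2-TZVP//B3LYP-D3(BJ)/def2-SVP, in electronic energy in the gas phase, raises the barrier, counted from the separated molecules, by 8.7 kcal/mol.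

Solvent models come at the end. For acetonitrile, going from the gas phase to the SMD (solvation model based on density) continuum model of acetonitrile at B3LYP-D3(BJ)/def2-SVP, in electronic energy, moves the barrier, counted from the separated molecules, by 0.5 kcal/mol, which counts as about the same. For toluene, going from the gas phase to the SMD (solvation model based on density) continuum model of toluene at B3LYP-D3(BJ)/def2-SVP, in electronic energy, moves the barrier, counted from the separated molecules, by 0.1 kcal/mol, which counts as about the same.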